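`C[C:10]1=[C:9](C=O)[C@@H:5]2[O:8][C:6](=O)[C@@:11]1(C(F)(F)F)[CH:7]=[CH:1]2`

Two bonds have to break, C11-C6 and C5-O8, and no new bond forms between atoms that were apart. The reactant `C[C:10]1=[C:9](C=O)[C@H:5]2[CH:1]=[CH:7][C@:11]1(C(F)(F)F)[C:6](=O)[O:8]2` has a six-membered carbon ring holding two double bonds. A two-atom bridge, the carbonyl carbon C6 and the oxygen O8, links C11 to C5 across that ring. C5 carries O8 and a hydrogen, while C11 carries C6 and the trifluoromethyl group. The formyl group stands on C9, next to C5, and the methyl group stands on C10, next to C11.

Cut both bonds and the bridge leaves as carbon dioxide, `O=[C:6]=[O:8]`. In that molecule O8-C6 rises to a double bond. The ring carbons stay behind as the substituted benzene `C[c:10]1[c:9](C=O)[cH:5][cH:1][cH:7][c:11]1C(F)(F)F`, which keeps all three groups. Its ring bonds C11-C7, C11-C10, C1-C5 and C5-C9 gain double-bond character.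

The drawing tells me what must go, but it leaves the route open. Do C11-C6 and C5-O8 break together, or one after the other? Is the loss of carbon dioxide a single event along the path, or are there stages to it? Where on the path does the transition state lie, and how high is it?

Two conventions apply to everything that comes next. Unless something else is named, an energy here is an electronic energy at B3LYP-D3(BJ)/def2-SVP in the gas phase, and a barrier is counted from the minimum at the reactant end of the path. Bond orders are Wiberg bond orders in the IAO basis and charges are IAO charges.

The atoms I want to watch on the climb are the bridge atoms C6 and O8, and in the calculation 24% into the stretch of the path in which the bonds change, the electronic energy at B3LYP-D3(BJ)/def2-SVP in the gas phase stands at 12.6 kcal/mol above the minimum at the reactant end of the path; C11-C6 is 1.74 Å long (bond order 0.70), C5-O8 is 1.78 Å long (0.62).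

Next I look for the top of the climb. The transition state lies at 36% of the stretch of the path in which the bonds change, and judged by how far the bond changes have come, the transition state is central. The climb to that point comes out as a barrier in electronic energy above the minimum at the reactant end of the path at B3LYP-D3(BJ)/def2-SVP in the gas phase that comes to 14.8 kcal/mol. Beside it stands a barrier in electronic energy above the minimum at the reactant end of the path at ωB97M-V/def2-TZVP//B3LYP-D3(BJ)/def2-SVP in the gas phase that comes to 19.4 kcal/mol.

That leaves the question of sequence for the two breaking bonds. C11-C6 reaches half of its change at 47% of the stretch of the path in which the bonds change, and C5-O8 reaches half of its change at 37% of that stretch. For the path as a whole, along the path the bonds change in one stage.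

What remains to look at is the bridge set against the two ring carbons that held it, at the end of the stretch, where carbon dioxide and the benzene ring are the two partners in view. 98% into the stretch of the path in which the bonds change, the electronic energy at B3LYP-D3(BJ)/def2-SVP in the gas phase stands at 21.8 kcal/mol below the minimum at the reactant end of the path; C11-C6 is 2.40 Å long (bond order 0.07), C5-O8 is 2.34 Å long (0.03).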